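What does the step `O=C1C[CH:7]([OH:4])C1>>[H][H].O=C1C[C:7](=[O:4])C1` do to its bonds, and what margin belongs on a further step of its class? At the saddle point of this step the reacting atoms form a ring of four: H7, C7, O4 and H4. Sorted by what happens to the bonds, this step stands with steps that start from one molecule, from two public data sets, recomputed at one level, in which likewise a hydrogen-hydrogen bond forms, a carbon-hydrogen bond breaks, a hydrogen-oxygen bond breaks and a carbon-oxygen single bond becomes a double bond. The class takes in which changing bonds share an atom and leaves out all else in a structure; in size the members go up to 9 non-hydrogen atoms. The reactant is a cyclobutanone with a hydroxy group on the carbon across the ring from the carbonyl carbon. Its ring holds four carbons: the carbonyl carbon, a methylene group, C7 and another methylene group. C7 bears H7 and the hydroxy oxygen O4, and O4 bears H4. H7 and H4 therefore stand on neighbouring atoms, joined through the single bond between C7 and O4. On each side, a methylene group separates C7 from the ketone carbonyl. No atom of the reactant carries a formal charge. In this step C7-H7 breaks and O4-H4 breaks. H4-H7 forms as a new bond between the two hydrogens, and O4-C7 rises to a double bond. The products are a hydrogen molecule and a cyclobutanedione, whose new carbonyl group is C7 with O4; C7 now bears no hydrogen, and O4 bears C7 alone. The two barriers are taken from the minimum at the reactant end of the path; one level serves throughout, B3LYP-D3(BJ)/def2-SVP, for geometries and harmonic frequencies too; free energies are for an ideal gas at 1 atm, 298.15 K; in this class one molecule passes through the saddle point. The Gibbs free energy of activation is the electronic barrier plus the changes in zero-point energy and thermal enthalpy, plus the entropy term, which is minus the temperature times the change in entropy. In electronic energy the barrier is 88.1 kcal/mol, in free energy 82.3 kcal/mol: this step's correction comes to -5.8 kcal/mol. The class is counted over 102 steps: their median correction is -5.9 kcal/mol, and four in five of them fall between -6.9 kcal/mol and -5.4 kcal/mol; the step told here lies inside that range. Taking 5.9 kcal/mol off the electronic barrier of each of these steps gave the one in free energy to within 1.0 kcal/mol in at least four cases in five: the margin to keep. 88.1 kcal/mol less 5.9 kcal/mol leaves 82.2 kcal/mol; computed: 82.3 kcal/mol; the gap, 0.1 kcal/mol, lies inside the margin.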